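The bonds to be made and the bonds to be reduced in order sit between the labelled atoms of this reaction: `O[CH:8]=[O:9].C/[N:3]=[CH:2]\N>>C[N:3]1[C@@H:8](O)[O:9][C@@H:2]1N`. What changes in this step is this: a carbon-nitrogen bond forms, a carbon-oxygen bond forms, a carbon-nitrogen double bond becomes a single bond and a carbon-oxygen double bond becomes a single bond; the class of this step holds steps that start from two molecules, taken from a public data set and computed anew, that share one pattern of such changes with it. The sorting looks at the changing bonds and at which of them share an atom, at nothing beyond in the molecules; the members hold up to 9 non-hydrogen atoms.

N3-C8 forms and C2-O9 forms, and each of these new bonds joins one molecule to the other. One molecule is formic acid. Its carbon C8 carries a hydrogen, a hydroxyl group and the doubly bonded oxygen O9. C8-O9 drops to a single bond. The other molecule is a formamidine with a methyl group on its imine nitrogen. Its carbon C2 carries a hydrogen and an amino group and is doubly bonded to N3, the nitrogen with the methyl group. C2-N3 drops to a single bond. The two molecules add into one, and the product holds every atom of both. At the saddle point N3, C8, O9 and C2 form a ring of four atoms. The product has a four-membered ring of two carbons, one nitrogen and one oxygen, with N3 and O9 each joined to both C2 and C8. C8 now bears the hydroxyl group and a hydrogen, C2 the amino group and a hydrogen, and both carbons are drawn as stereocentres.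

On geometries from B3LYP-D3(BJ)/def2-SVP throughout: electronic energies in the gas phase, with barriers from the separated molecules. -4.4 kcal/mol: by so much this step's barrier moves from B3LYP/def2-SVP, 37.6 kcal/mol, to B3LYP-D3(BJ)/def2-SVP, 33.2 kcal/mol. The class's own record, 88 steps computed alike: a median move of -4.7 kcal/mol, eight of ten from -5.9 kcal/mol to -3.9 kcal/mol: this step lies inside that span. What to allow for on a next step of this class computed alike: 1.2 kcal/mol around the barrier at B3LYP/def2-SVP with the class's median added, as in eight of ten or more of these steps. Left as it stands, this step's 37.6 kcal/mol at B3LYP/def2-SVP lies 4.4 kcal/mol from its barrier at B3LYP-D3(BJ)/def2-SVP; with the median added the sum reads 32.9 kcal/mol and misses by 0.3 kcal/mol: within the allowance. This step belongs to the 88 steps counted.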